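`COC(=O)[C:6]1=[C:4](C)[CH2:1][S@@:5](=O)[O:2][CH2:9]1`

The ring in which the bonds change runs through C1, C4, C6, C9, O2 and S5, and the step as drawn reads `COC(=O)[C:6]1=[C:4](C)[CH2:1][S@@:5](=O)[O:2][CH2:9]1>>COC(=O)[C:6]([C:4](C)=[CH2:1])=[CH2:9].O=[S:5]=[O:2]`. In the reactant, `COC(=O)[C:6]1=[C:4](C)[CH2:1][S@@:5](=O)[O:2][CH2:9]1`, S5 is bonded to C1 and to O2, and it also carries a doubly bonded oxygen that stands outside the ring. O2 is bonded to C9, and the drawn double bond joins C4 and C6. The methyl group stands on C4 and the ester group on C6. Two bonds break, C1-S5 and C9-O2, and the ring opens into two molecules, `[CH2:1]=[C:4](C)[C:6](=[CH2:9])C(=O)OC` and `O=[S:5]=[O:2]`. The drawing shows what happens to the remaining ring bonds. C1-C4 rises to a double bond and C6-C9 rises to a double bond. C4-C6 drops to a single bond, and O2-S5 rises to a double bond. C1 and C9 end as the methylene ends of the new chain.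

The step drawn here, read from left to right, is a retro-hetero-Diels-Alder loss of sulfur dioxide from a sultine to a diene.

The saddle point and the minima on both sides were optimised at B3LYP-D3(BJ)/def2-SVP in gas phase. At that saddle point the reacting atoms form a ring of six atoms, and the shape is endo. Every other level in this discussion is a single point on those geometries. Two questions remain open. How far does the barrier differ from one level to the next? And what does each level give for the energy between the two sides of the equation?

Unless something else is named, an energy here is an electronic energy at B3LYP-D3(BJ)/def2-SVP in the gas phase and a barrier is counted from the reactant at its lowest located minimum.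

The shifts come first, and a change of basis set alone opens the series: from B3LYP-D3(BJ)/def2-SVP to B3LYP-D3(BJ)/6-31G(d)//B3LYP-D3(BJ)/def2-SVP the barrier, counted from the reactant at its lowest located minimum, moves by 0.6 kcal/mol: the two values count as about the same; both barriers are in electronic energy in the gas phase. Two single points then share a second functional and differ in basis set. With the basis set just met, from B3LYP-D3(BJ)/def2-SVP to M06-2X/6-31G(d)//B3LYP-D3(BJ)/def2-SVP the barrier, counted from the reactant at its lowest located minimum, rises by 7.2 kcal/mol; both barriers are in electronic energy in the gas phase. With the other basis set of the pair, from B3LYP-D3(BJ)/def2-SVP to M06-2X/def2-TZVP//B3LYP-D3(BJ)/def2-SVP the barrier, counted from the reactant at its lowest located minimum, rises by 3.8 kcal/mol; both barriers are in electronic energy in the gas phase. Two further functionals complete the series, each paired with that last basis set. For the first of them, from B3LYP-D3(BJ)/def2-SVP to PBE0-D3(BJ)/def2-TZVP//B3LYP-D3(BJ)/def2-SVP the barrier, counted from the reactant at its lowest located minimum, rises by 2.1 kcal/mol; both barriers are in electronic energy in the gas phase. For the second, from B3LYP-D3(BJ)/def2-SVP to ωB97M-V/def2-TZVP//B3LYP-D3(BJ)/def2-SVP the barrier, counted from the reactant at its lowest located minimum, rises by 3.5 kcal/mol; both barriers are in electronic energy in the gas phase.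

The barriers themselves stand in the same order of levels: on the geometries optimised at B3LYP-D3(BJ)/def2-SVP, the saddle point's and those of the minima on both sides, the barrier in electronic energy above the reactant at its lowest located minimum in the gas phase comes to 17.4 kcal/mol at B3LYP-D3(BJ)/def2-SVP, 16.8 kcal/mol at B3LYP-D3(BJ)/6-31G(d), 24.6 kcal/mol at M06-2X/6-31G(d), 21.2 kcal/mol at M06-2X/def2-TZVP, 19.5 kcal/mol at PBE0-D3(BJ)/def2-TZVP and 20.9 kcal/mol at ωB97M-V/def2-TZVP.

Now the energy between the two sides, level by level in that order. The geometry's own level gives the step a reaction energy of 16.9 kcal/mol in electronic energy between the separate, relaxed molecules of the two sides at B3LYP-D3(BJ)/def2-SVP in the gas phase. The change of basis set brings a reaction energy of 15.3 kcal/mol in electronic energy between the separate, relaxed molecules of the two sides at B3LYP-D3(BJ)/6-31G(d)//B3LYP-D3(BJ)/def2-SVP in the gas phase. The pair with the second functional opens with a reaction energy of 19.6 kcal/mol in electronic energy between the separate, relaxed molecules of the two sides at M06-2X/6-31G(d)//B3LYP-D3(BJ)/def2-SVP in the gas phase. Its partner gives a reaction energy of 11.5 kcal/mol in electronic energy between the separate, relaxed molecules of the two sides at M06-2X/def2-TZVP//B3LYP-D3(BJ)/def2-SVP in the gas phase. The next single point gives a reaction energy of 15.3 kcal/mol in electronic energy between the separate, relaxed molecules of the two sides at PBE0-D3(BJ)/def2-TZVP//B3LYP-D3(BJ)/def2-SVP in the gas phase. The series closes with a reaction energy of 9.9 kcal/mol in electronic energy between the separate, relaxed molecules of the two sides at ωB97M-V/def2-TZVP//B3LYP-D3(BJ)/def2-SVP in the gas phase.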